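Start with what is drawn in `CC(C)O[C:5]([N:9](C)[CH2:8][CH:1]=[CH2:3])=[CH2:2]`. C5 carries three things: an isopropoxy group, the terminal methylene C2 through a double bond, and the nitrogen N9. N9 bears a methyl group and the allyl chain, which runs from the methylene C8 through C1 to the terminal methylene C3. Counting round from C2 through C5, N9, C8 and C1 to C3 gives six atoms, and these are the ring of six at the transition state, here in the boat shape. C2-C3 forms and N9-C8 breaks. C5-N9 rises to a double bond while C2-C5 drops to a single bond. In the allyl part C8-C1 rises to a double bond and C1-C3 drops to a single bond. The result is `CC(C)O/[C:5](=[N:9]\C)[CH2:2][CH2:3][CH:1]=[CH2:8]`, with a butenyl chain on C5 and the methyl group still on N9.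

From the structures alone, the forecaster expected a strongly favourable reaction. It reasoned that the new carbon-nitrogen double bond next to oxygen should outweigh the carbon-carbon double bond given up. It also thought that the new carbon-carbon single bond would be worth more than the carbon-nitrogen single bond lost. For the barrier, the forecaster argued that oxygen and nitrogen on C5 should ease the rearrangement. It expected the boat shape to add a penalty on top.

Before any energy, the convention: energies are given in electronic energy at ωB97M-V/def2-TZVP//B3LYP-D3(BJ)/def2-SVP in the gas phase, unless something else is named, and a barrier is counted from the reactant at its lowest located minimum. For this boat saddle point the calculation finds a barrier in electronic energy above the reactant at its lowest located minimum at ωB97M-V/def2-TZVP//B3LYP-D3(BJ)/def2-SVP in the gas phase that comes to 38.7 kcal/mol. On the height of the climb, the blind forecast of 27.0 kcal/mol for the barrier in electronic energy above the reactant at its lowest located minimum at ωB97M-V/def2-TZVP//B3LYP-D3(BJ)/def2-SVP in the gas phase was 11.7 kcal/mol too low. Across the step as a whole there is a -12.4 kcal/mol reaction energy in electronic energy between the separate, relaxed molecules of the two sides at ωB97M-V/def2-TZVP//B3LYP-D3(BJ)/def2-SVP in the gas phase. The blind forecast of -24.0 kcal/mol for the reaction energy in electronic energy between the separate, relaxed molecules of the two sides at ωB97M-V/def2-TZVP//B3LYP-D3(BJ)/def2-SVP in the gas phase was 11.6 kcal/mol too low.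

The same saddle point can be quoted in other kinds of energy. With the vibrations' ground level included one gets a barrier in electronic energy with zero-point energy above the reactant at its lowest located minimum at ωB97M-V/def2-TZVP//B3LYP-D3(BJ)/def2-SVP in the gas phase that comes to 37.5 kcal/mol. Next comes a barrier in enthalpy above the reactant at its lowest located minimum at ωB97M-V/def2-TZVP//B3LYP-D3(BJ)/def2-SVP in the gas phase that comes to 37.0 kcal/mol. The plain harmonic treatment yields a barrier in free energy (harmonic, 1 atm) above the reactant at its lowest located minimum at ωB97M-V/def2-TZVP//B3LYP-D3(BJ)/def2-SVP in the gas phase that comes to 39.1 kcal/mol. In the treatment after Grimme each vibration's entropy lies between that of a harmonic oscillator and that of a free rotor, closer to the rotor the softer the vibration, while zero-point energy and enthalpy stay harmonic. Handled that way, the step has a barrier in free energy (low modes after Grimme, 1 atm) above the reactant at its lowest located minimum at ωB97M-V/def2-TZVP//B3LYP-D3(BJ)/def2-SVP in the gas phase that comes to 38.4 kcal/mol. With the other standard state it is a barrier in free energy (low modes after Grimme, 1 M) above the reactant at its lowest located minimum at ωB97M-V/def2-TZVP//B3LYP-D3(BJ)/def2-SVP in the gas phase that comes to 38.4 kcal/mol.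

Last, the choice of method on fixed structures: on the geometries optimised at B3LYP-D3(BJ)/def2-SVP, the saddle point's and those of the minima on both sides, the barrier in electronic energy above the reactant at its lowest located minimum in the gas phase comes to 34.2 kcal/mol at B3LYP-D3(BJ)/def2-SVP, 34.1 kcal/mol at B3LYP/6-31G(d), 38.8 kcal/mol at ωB97X-D/6-311+G(d,p), 39.4 kcal/mol at ωB97X-D/def2-TZVP and 38.7 kcal/mol at ωB97M-V/def2-TZVP.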